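`CC(=O)[CH:5]=[N+:2]=[N-:3].C[C:6]#[C:8]C1CCCC1`

Five atoms make up the ring in which the bonds change: C5, N2, N3, C8 and C6. What goes in and what comes out, as drawn: `CC(=O)[CH:5]=[N+:2]=[N-:3].C[C:6]#[C:8]C1CCCC1>>CC(=O)[C@@H:5]1[N:2]=[N:3][C:8](C2CCCC2)=[C:6]1C`. The step drawn here, read from left to right, is a 1,3-dipolar cycloaddition of a diazo compound to an alkyne.

Start with the left side. The diazo carbon C5 carries one hydrogen and a carbonyl group with a methyl on its other side. C5 is joined to N2, the middle nitrogen, and N2 is joined to the end nitrogen N3. N2 carries the formal plus charge and N3 the formal minus charge. In the alkyne, C6 has a methyl group on it and C8 has a cyclopentyl ring on it. Neither alkyne carbon has a hydrogen.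

Now the right side. C5 is bonded to C6 and N3 is bonded to C8, so a ring closes. The cyclopentyl ring stays on C8, the methyl group stays on C6, and the carbonyl group and the hydrogen stay on C5, which is a stereocentre as drawn. Two bonds form, C5-C6 and N3-C8. C5-N2 drops to a single bond. C6-C8 is drawn as a triple bond on the left and a double bond on the right. The carbonyl group is non-reacting, and at the transition state it is s-trans: its oxygen lies on the side of its bond to C5 away from the double bond C5-N2.

For the path itself, unless the sentence names something else, read every energy as electronic energy at B3LYP-D3(BJ)/def2-SVP in the gas phase and every barrier as measured from the complex of the two partners. Likewise, the bond orders are of Wiberg's kind, in the IAO basis. The path has a single stage.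

The atoms to watch on the path are C5 with C6 and N3 with C8. At 24% of the stretch of the path in which the bonds change, the electronic energy at B3LYP-D3(BJ)/def2-SVP in the gas phase is 22.1 kcal/mol above the complex of the two partners, with C5-C6 at 2.40 Å (bond order 0.18), N3-C8 at 2.30 Å (0.20).

Where does the transition state lie? 34% of the stretch of the path in which the bonds change lies before the transition state.

How high does it stand? The calculation gives a barrier of 23.3 kcal/mol in electronic energy above the complex of the two partners at B3LYP-D3(BJ)/def2-SVP in the gas phase. Beside it stands a barrier of 25.7 kcal/mol in electronic energy above the complex of the two partners at ωB97M-V/def2-TZVP//B3LYP-D3(BJ)/def2-SVP in the gas phase.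

Is this transition state early or late? Early or late is judged here by the bond orders: on average the two forming bonds have come 28% of their way at the transition state (early under 40%, late over 60%), which makes it early; the place on the way, in per cent of the stretch, is a second measure.

The atoms to look at next are again C5, C6, N3 and C8. At 48% of the stretch of the path in which the bonds change, the electronic energy at B3LYP-D3(BJ)/def2-SVP in the gas phase is 20.1 kcal/mol above the complex of the two partners, with C5-C6 at 2.11 Å (bond order 0.49), N3-C8 at 2.06 Å (0.49). The point at 48% of that stretch is not the path's end: its energy stands 57.3 kcal/mol above the minimum at the product end of the path. The step as a whole has a -37.2 kcal/mol reaction energy in electronic energy between the minima at the two ends of the path at B3LYP-D3(BJ)/def2-SVP in the gas phase.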